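`C#[C:9][CH:1](N)/[CH:6]=[CH:2]\[CH3:5]`

Two bonds have to break and one has to form. C1-C9, which ties the ethynyl carbon to the amine-bearing carbon, breaks; C5-H5, a bond of the terminal methyl group, breaks; and C9-H5 forms, so that the hydrogen ends on the departing alkyne carbon. The reactant `C#[C:9][CH:1](N)/[CH:6]=[CH:2]\[CH3:5]` thereby gives the amino-substituted diene `[CH2:5]=[CH:2]/[CH:6]=[CH:1]/N` and acetylene, `C#[CH:9]`. Along the carbon chain the drawn structures show the accompanying changes: C5-C2 rises to a double bond, C6-C2 drops to a single bond, and C1-C6 rises to a double bond. The cis arrangement about C6-C2 places the methyl group and C1 on the same side of that bond. At the saddle point the reacting atoms C1, C6, C2, C5, H5 and C9 form a ring of six atoms.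

The saddle point and the minima on both sides of it were optimised at B3LYP-D3(BJ)/def2-SVP in the gas phase; every other level discussed below is a single point on those structures. What remains open from the structures alone? How high is the barrier of a step that splits one molecule into two, what does the step cost between its end points, and how far does each number depend on the level that is named with it?

A convention is needed at this point: energies are given in electronic energy at B3LYP-D3(BJ)/def2-SVP in the gas phase, unless something else is named, and a barrier is counted from the minimum at the reactant end of the path. At the level of the optimisation itself, the calculation gives a barrier of 50.1 kcal/mol in electronic energy above the minimum at the reactant end of the path at B3LYP-D3(BJ)/def2-SVP in the gas phase. Between the end points it finds a 15.3 kcal/mol reaction energy in electronic energy between the minima at the two ends of the path at B3LYP-D3(BJ)/def2-SVP in the gas phase.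

The next level to consider is the one that carries the same name apart from its correction term. Here the step has a barrier of 51.3 kcal/mol in electronic energy above the minimum at the reactant end of the path at B3LYP/def2-SVP//B3LYP-D3(BJ)/def2-SVP in the gas phase. Stated as a shift, in electronic energy in the gas phase, the change from B3LYP-D3(BJ)/def2-SVP to B3LYP/def2-SVP//B3LYP-D3(BJ)/def2-SVP raises the barrier, counted from the minimum at the reactant end of the path, by 1.2 kcal/mol. The accompanying value for the whole step is a 14.1 kcal/mol reaction energy in electronic energy between the minima at the two ends of the path at B3LYP/def2-SVP//B3LYP-D3(BJ)/def2-SVP in the gas phase.

The remaining level differs in both parts of its name. For it the single points yield a barrier of 57.0 kcal/mol in electronic energy above the minimum at the reactant end of the path at M06-2X/def2-TZVP//B3LYP-D3(BJ)/def2-SVP in the gas phase, together with a 17.2 kcal/mol reaction energy in electronic energy between the minima at the two ends of the path at M06-2X/def2-TZVP//B3LYP-D3(BJ)/def2-SVP in the gas phase. Against the level of the geometries, in electronic energy in the gas phase, the change from B3LYP-D3(BJ)/def2-SVP to M06-2X/def2-TZVP//B3LYP-D3(BJ)/def2-SVP raises the barrier, counted from the minimum at the reactant end of the path, by 7.0 kcal/mol.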